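`CN(C)C(=O)[CH:7]=[N+:4]=[N-:8].CS[C:6]#[C:2]C>>CS[C:6]1=[C:2](C)[C@H:7](C(=O)N(C)C)[N:4]=[N:8]1`

`C[CH:7]=[N+:4]=[N-:8].CS[C:6]#[C:2]C>>CS[C:6]1=[C:2](C)[C@@H:7](C)[N:4]=[N:8]1`

The two reactions drawn here belong to one class: read from left to right, each is a 1,3-dipolar cycloaddition of a diazo compound to an alkyne.

One change separates the dimethylcarbamoyl member from the methyl member: the group on C7. In the dimethylcarbamoyl member, C7 bears a carbonyl carbon that carries an oxygen and a dimethylamino nitrogen. In the methyl member, C7 bears a methyl group. C7 gains a bond in the cycloaddition, so the changed group sits right on a reacting atom.

Everything else is shared. Each diazo compound has the chain C7, N4, N8, with a formal plus charge on N4, a formal minus charge on N8 and one hydrogen on C7. The partner is the same alkyne in both members: C6 carries a methylthio group and C2 a methyl group.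

Two bonds form, C7-C2 and N8-C6, and no bond breaks as drawn. C7-N4 drops to a single bond, and C2-C6 goes from a triple to a double bond.

Each product is a neutral five-membered ring of C6, C2, C7, N4 and N8, drawn with double bonds at C2-C6 and N4-N8. C6 and C2 keep their methylthio and methyl groups. C7, now a stereocentre, holds the changed group and its hydrogen.

Every barrier below is an electronic energy at B3LYP-D3(BJ)/def2-SVP; both members' barriers are counted from the separated molecules; a gap is called only where it is larger than 1.0 kcal/mol; both media use one set of geometries, optimised in the gas phase.

In the gas phase one finds a barrier of 14.8 kcal/mol for the dimethylcarbamoyl member and of 11.4 kcal/mol for the methyl member; the gap is 3.4 kcal/mol, and the lower barrier is the methyl member's.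

For the dimethylcarbamoyl member the barrier in a conductor-like polarizable continuum model of toluene is 16.2 kcal/mol, for the methyl member it is 11.7 kcal/mol: the two lie 4.5 kcal/mol apart, and the methyl member has the lower barrier.

With the change of medium the dimethylcarbamoyl member's barrier moves by +1.4 kcal/mol and the methyl member's by +0.3 kcal/mol; taken as the methyl member's barrier less the dimethylcarbamoyl member's, the gap is -3.4 kcal/mol in the gas phase and -4.5 kcal/mol in the conductor-like model of toluene, a move of 1.1 kcal/mol.

Among 326 counted pairs that 312 reactions of the class form, a single barrier moves by a median of 0.9 kcal/mol, the gap of a pair by a median of 0.3 kcal/mol, signs left aside; eight of ten gaps stay within 0.7 kcal/mol; 225 of the pairs have a gap that is called in the gas phase: in the conductor-like model of toluene the order is kept in 211 of these, turned round in none and too close to call in 14; this pair is among those counted.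

With a further pair of the class in view, the gap in the gas phase stands for the gap in the conductor-like model of toluene, give or take 0.7 kcal/mol in eight cases of ten; the barriers themselves move at least twice as far: 0.9 kcal/mol in the median against 0.3 kcal/mol; none of these numbers says how accurate the continuum model is.

For this pair the gap's move is 1.1 kcal/mol: beyond the 0.7 kcal/mol that covers eight cases of ten; the order of the two holds, with the methyl member the lower in the gas phase as in the conductor-like model of toluene.

How often such an estimate holds was counted on some computed cases of the class; for further cases it may hold less often.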